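`C[C:3](=[O:9])[CH:8]=[C:4]=[O:5].C[Si](C)(C)[C:2]#[CH:7]`

Which bonds change when these two molecules meet, and what margin do I keep on the barrier of a step like this one?

Start with the drawing, where a methyl group sits on C3 and a trimethylsilyl group sits on C2: `C[C:3](=[O:9])[CH:8]=[C:4]=[O:5].C[Si](C)(C)[C:2]#[CH:7]>>C[Si](C)(C)[c:2]1[c:4](=[O:5])[cH:8][c:3](C)[o:9][cH:7]1`. As drawn, from left to right, this step is a [4+2] cycloaddition of an alpha-oxoketene with an alkyne to a 4H-pyran-4-one. Read along the ketene partner: C3 carries the methyl group and the carbonyl oxygen O9, and it is joined to C8, which bears a hydrogen and is doubly bonded to the ketene carbon C4, itself doubly bonded to O5. The alkyne is trimethylsilylacetylene: C2 carries the silicon and is triply bonded to C7, which bears a hydrogen. Two new bonds form: O9-C7, from the carbonyl oxygen to the alkyne carbon with the hydrogen, and C4-C2, from the ketene carbon to the alkyne carbon with the silicon. These close a six-membered ring of O9, C3, C8, C4, C2 and C7. In the product, C3-C8 rises to a double bond, O9-C3 drops to a single bond and C8-C4 drops to a single bond, while C7-C2, triple in the alkyne, is drawn double.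

The zero of every barrier is the separated molecules; the barriers told here are electronic energies, all at B3LYP-D3(BJ)/def2-SVP; the structures are the gas-phase ones throughout, and a solvent model is laid on them in single-point calculations. This step's barrier is 11.6 kcal/mol in the gas phase and 13.5 kcal/mol in a conductor-like polarizable continuum model of toluene, and the shift is +1.9 kcal/mol. Taking the 277 counted steps of the class together, the shift of the barrier has +1.4 kcal/mol as its median and +0.8 kcal/mol to +1.8 kcal/mol as the span of eight in ten; this step, itself counted, lies above that span. Turning to a further step of this class, the estimate of the barrier in the conductor-like model of toluene is the value in the gas phase plus 1.4 kcal/mol, plus or minus 0.6 kcal/mol, the farthest that the span runs from its median; no error of a continuum model is in that margin, only the spread of the shift. Carried out on this step, the rule gives 11.6 kcal/mol plus 1.4 kcal/mol, that is 13.0 kcal/mol, and the calculation in the conductor-like model of toluene has 13.5 kcal/mol, a distance of 0.5 kcal/mol, inside the margin; had nothing been added, 1.9 kcal/mol would lie between the two; a step past the span's end nearer the median may still be inside the margin, which goes by the longer side. B3LYP-D3(BJ)/def2-SVP puts this step's gas-phase barrier too low: on the same geometries ωB97M-V/def2-TZVP gives 20.0 kcal/mol.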